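The reaction as drawn is `CC[N:8]=[N+:3]=[N-:2].COC(=O)[C:1]#[N:9]>>CC[n:8]1[n:3][n:2][n:9][c:1]1C(=O)OC`. On the left, an ethyl group sits on N8 of ethyl azide, and a methyl ester group sits on C1 of methyl cyanoformate. As drawn, from left to right, this step is a 1,3-dipolar cycloaddition of an organic azide to a cyano group. Ethyl azide contains an open chain of three nitrogen atoms, N8, N3 and N2, attached through N8 to the methylene carbon of the ethyl group. N3 bears a positive formal charge and N2 a negative one; N2 is the end of the chain and carries no substituent. In methyl cyanoformate, C1 is triply bonded to N9, which also carries no substituent, and the other neighbour of C1 is the carbonyl carbon of the ester group. The right side is one neutral molecule. Its five-membered ring contains four nitrogen atoms and one carbon atom. The new bond N8-C1 joins the substituted nitrogen of the azide to the cyano carbon, and the new bond N2-N9 joins the two unsubstituted nitrogen ends. The triple bond between C1 and N9 is gone, and these two atoms stand as ring neighbours in the product. No pair of atoms bonded on the left is separated on the right. The ethyl group on N8 and the ester group on C1 stand on adjacent ring atoms in the product. Each reaction energy is taken between the separate, relaxed molecules of the two sides; one set of geometries, optimised at B3LYP-D3(BJ)/def2-SVP, serves both levels; the energies are electronic, in the gas phase. This step's reaction energy reads -39.4 kcal/mol at M06-2X/def2-TZVP and -41.8 kcal/mol at ωB97M-V/def2-TZVP, a shift of -2.4 kcal/mol. In this class, with 31 steps counted, the same change of level shifts the reaction energy by -3.2 kcal/mol in the median, by -4.2 kcal/mol to -2.4 kcal/mol in eight of ten; this step, one of those counted, lies at the upper end of that span. For a further step of this class, take 3.2 kcal/mol off the value at M06-2X/def2-TZVP, and the result estimates that step's reaction energy at ωB97M-V/def2-TZVP, give or take 1.0 kcal/mol, that span's farthest reach from its median; what the margin covers is the shift's spread among the counted steps, not the error of either level. For this step the rule yields -39.4 kcal/mol less 3.2 kcal/mol, that is -42.6 kcal/mol, where ωB97M-V/def2-TZVP gives -41.8 kcal/mol; the two values lie 0.8 kcal/mol apart, inside the margin; the rule aside, 2.4 kcal/mol separates the value at M06-2X/def2-TZVP from the value at ωB97M-V/def2-TZVP.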